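`C/[N:7]=[C:5](\C(F)F)[O:1][C:3](C)=O`

A methyl group sits on N7, a difluoromethyl group on C5 and an acetyl group on O1 in the step `C/[N:7]=[C:5](\C(F)F)[O:1][C:3](C)=O>>C[N:7]([C:5](C(F)F)=[O:1])[C:3](C)=O`. The step drawn here, read from left to right, is a Mumm rearrangement. On the left stands `C/[N:7]=[C:5](/[O:1][C:3](C)=O)C(F)F`, an imidate in which a double bond joins C5 to N7 and a single bond joins C5 to O1. O1 is also bonded to C3, the carbonyl carbon of the acetyl group, and this oxygen therefore links two carbons. N7 has two neighbours in this molecule, C5 and its methyl carbon. On the right stands `C[C:3](=O)[N:7](C)[C:5](=[O:1])C(F)F`, an imide, in which N7 carries three carbons: its methyl carbon, C5 and C3. C5 and C3 are both carbonyl carbons here, and they flank N7. C5 bears the difluoromethyl group, with O1 as its carbonyl oxygen, and C3 bears a methyl group and a carbonyl oxygen of its own. N7-C3 is the new bond on the product side, and O1-C3 is lost. C3 passes from O1 to N7, across the three-atom chain O1, C5, N7. C5-O1 rises to a double bond, and C5-N7 drops to a single bond. The energies are electronic, in the gas phase; by reaction energy is meant the difference between the reactant and the product, each at its lowest located minimum; one set of geometries, optimised at B3LYP-D3(BJ)/def2-SVP, serves both levels. At B3LYP-D3(BJ)/def2-SVP this step's reaction energy is -19.0 kcal/mol; at B3LYP-D3(BJ)/def2-TZVP it is -16.7 kcal/mol: the reaction energy shifts by +2.3 kcal/mol. Over 147 counted steps of this class, shifts run from +1.2 kcal/mol to +2.8 kcal/mol in eight cases of ten, with a median of +2.1 kcal/mol; among those counted, this step lies inside that span. For a further step in this class, the reaction energy at B3LYP-D3(BJ)/def2-TZVP is estimated as the one at B3LYP-D3(BJ)/def2-SVP plus 2.1 kcal/mol, with a margin of 0.9 kcal/mol, as far as that span reaches from the median; what the margin covers is the shift's spread among the counted steps, not the error of either level. Applied to this step, the rule turns -19.0 kcal/mol into -16.9 kcal/mol (plus 2.1 kcal/mol), against -16.7 kcal/mol at B3LYP-D3(BJ)/def2-TZVP, 0.2 kcal/mol away, inside the margin.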